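`CC(C)[CH:6]=[C:1]=O.CC(C)[CH:5]=[O:8]`

Two groups stand out in the drawn structures. One isopropyl group sits on C6 of the ketene `CC(C)[CH:6]=[C:1]=O`, right next to C1, the carbon that bears the ketene oxygen. A second isopropyl group sits on C5 of the aldehyde `CC(C)[CH:5]=[O:8]`, the carbon that holds the carbonyl oxygen O8.

Which bonds must change? The ketene brings C6 and C1, the aldehyde brings C5 and O8, and the labels pair them across: C6-C5 forms and C1-O8 forms. In the drawn product C6-C1 drops to a single bond, and C5-O8 drops to a single bond as well. The product is a lactone with a four-membered ring.

Where is the fork? Both paths make these same bonds, and each goes by the name of its product. The trans lactone path leads to `CC(C)[C@@H:5]1[O:8][C:1](=O)[C@H:6]1C(C)C`, and the cis lactone path leads to `CC(C)[C@H:5]1[O:8][C:1](=O)[C@H:6]1C(C)C`. As drawn, the two products differ in the configuration at C5.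

What should the structures say about the two paths? The forecaster reasoned that the two isopropyl groups would act as simple donors on both paths. It thought that the distinction would rest on how they sit in the forming ring. The forecaster judged that the cis product would be the less comfortable outcome. It argued that this penalty would not yet have developed at the transition state. It expected that the cis approach would turn the aldehyde hydrogen toward the ketene substituent. It reasoned that the trans approach would force the aldehyde isopropyl closer to the ketene framework. The forecaster expected that the cis lactone path would have the lower barrier.

How high are the two barriers? Energies are given in electronic energy at ωB97M-V/def2-TZVP//B3LYP-D3(BJ)/def2-SVP in the gas phase, unless something else is named, and a barrier is counted from the separated molecules. The blind forecast that the cis lactone path would have the lower barrier does not hold: the barrier in electronic energy above the separated molecules at ωB97M-V/def2-TZVP//B3LYP-D3(BJ)/def2-SVP in the gas phase on the cis lactone path, 23.1 kcal/mol, and that on the trans lactone path, 22.2 kcal/mol, are about the same.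

A word on the scale comes next: the bond orders are of Wiberg's kind, in the IAO basis, at B3LYP-D3(BJ)/def2-SVP. How far have the new bonds come at each saddle point? On the trans lactone path the structure has lengths of 2.37 Å for C6-C5 and 1.74 Å for C1-O8 at the transition state of the trans lactone path. There the two forming bonds have made 38% of their change in bond order on average, and the structure shows a synchronicity of 0.80 at the transition state of the trans lactone path. The cis lactone path has lengths of 2.31 Å for C6-C5 and 1.80 Å for C1-O8 at the transition state of the cis lactone path. At this point the two forming bonds have made 35% of their change in bond order on average, and the structure shows a synchronicity of 0.88 at the transition state of the cis lactone path. The transition state is early in both paths.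

What can be said of the two barriers side by side? The barrier in electronic energy above the separated molecules at ωB97M-V/def2-TZVP//B3LYP-D3(BJ)/def2-SVP in the gas phase of the trans lactone path and that of the cis lactone path lie 0.9 kcal/mol apart, which counts as about the same. The trans lactone path and the cis lactone path lie too close to name a winner.

Where do the two saddle points differ? C6-C5 at the transition state of the cis lactone path, 2.31 Å, is shorter than that bond at the transition state of the trans lactone path, 2.37 Å, while C1-O8 at the transition state of the cis lactone path, 1.80 Å, is longer than that bond at the transition state of the trans lactone path, 1.74 Å. The two new bonds can also be read as a pair: the synchronicity at the transition state of the trans lactone path, 0.80, is smaller than that at the transition state of the cis lactone path, 0.88, and the mean share of their change in bond order that the two forming bonds have made at the transition state of the cis lactone path, 35%, and that at the transition state of the trans lactone path, 38%, are about the same.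

The two lactones themselves come next: the reaction energy in electronic energy between the separate, relaxed molecules of the two sides at ωB97M-V/def2-TZVP//B3LYP-D3(BJ)/def2-SVP in the gas phase on the trans lactone path, -36.2 kcal/mol, is lower than that on the cis lactone path, -32.2 kcal/mol.

For the method that supplied the geometries, the barrier in electronic energy above the separated molecules at B3LYP-D3(BJ)/def2-SVP in the gas phase on the trans lactone path, 18.8 kcal/mol, is lower than that on the cis lactone path, 19.9 kcal/mol.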